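In `CC(=O)[N-:5]/[N+:8](C)=[N:9]/C` three nitrogens stand in a chain. N5 at one end bears the acetyl group and the formal negative charge, N8 in the middle bears a methyl group and the formal positive charge, and N9 at the other end bears a methyl group and is double-bonded to N8. In `CO/[CH:6]=[CH:3]/C` the double bond joins C6, which carries the methoxy group, to C3, which carries a methyl group.

Each end of the chain can meet either end of the double bond, and the product of every path is a ring of five atoms: three nitrogens and two carbons. In every path C3-C6 drops to a single bond, and so does N9-N8. The paths part over the new bonds. On path 1 and path 2, N9-C3 and N5-C6 form, which places the acetyl-bearing nitrogen next to the methoxy carbon, as in `CO[C@@H:6]1[C@@H:3](C)[N:9](C)[N:8](C)[N:5]1C(C)=O`. On path 3 and path 4, N9-C6 and N5-C3 form, which places it next to the methyl-bearing carbon, as in `CO[C@@H]1[C@@H](C)N(C(C)=O)N(C)N1C`. Within each pairing the two paths go by different names: path 1 and path 3 are endo, path 2 and path 4 are exo. Endo and exo go by the alkene's methyl group here, and not by its ether group.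

Three questions are open. How far have the new bonds come at each transition state? How high does each transition state stand above the common starting point? What else goes with those heights?

For the matter of progress, by bond order is meant the Wiberg bond order in the IAO basis, at B3LYP-D3(BJ)/def2-SVP.

Take path 1, the endo case of the pairing that joins N5 to C6. N9-C3 at the transition state of path 1, 2.10 Å, and N5-C6, 2.13 Å, are about the same, and on average the two forming bonds stand at 39% of their change in bond order at the transition state of path 1.

Path 2 is the exo case of that pairing. N9-C3 at the transition state of path 2, 2.12 Å, is shorter than N5-C6, 2.22 Å, and on average the two forming bonds stand at 33% of their change in bond order at the transition state of path 2.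

Path 3 is the endo case of the pairing that joins N5 to C3. N9-C6 at the transition state of path 3, 2.04 Å, is shorter than N5-C3, 2.19 Å, and on average the two forming bonds stand at 38% of their change in bond order at the transition state of path 3.

Path 4 is the exo case of that pairing. N9-C6 at the transition state of path 4, 2.07 Å, and N5-C3, 2.06 Å, are about the same, and on average the two forming bonds stand at 42% of their change in bond order at the transition state of path 4.

Now the heights, all from one zero. Unless something else is named, an energy here is an electronic energy at ωB97M-V/def2-TZVP on geometries from B3LYP-D3(BJ)/def2-SVP in the gas phase, and a barrier is counted from the separated molecules. In the calculation, in rising order of the barrier in electronic energy above the separated molecules at ωB97M-V/def2-TZVP//B3LYP-D3(BJ)/def2-SVP in the gas phase: path 2, 6.7 kcal/mol; path 3, 13.9 kcal/mol, and path 1, 14.2 kcal/mol, about the same; path 4, 16.6 kcal/mol.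

The verdict comes next: path 2 is favoured over path 3, of the paths computed. For the gap between those two, the barrier in electronic energy above the separated molecules at ωB97M-V/def2-TZVP//B3LYP-D3(BJ)/def2-SVP in the gas phase of path 2 lies 7.2 kcal/mol below that of path 3.

How evenly do the two new bonds develop within each transition state? In the calculation, in rising order of the synchronicity at the transition state: path 2, 0.86, and path 1, 0.90, and path 3, 0.91, about the same; path 4, 0.98. One pair can be set directly against each other: at the transition state of path 4, N5-C3 and N9-C6 are about equally far along.

Where on the way from the separated molecules to the ring does each saddle point stand? The transition state of path 2 is early, and the transition state of path 1 is early. Likewise, the transition state of path 3 is early, while the transition state of path 4 is central.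

Last come the product sides. For the four rings, in rising order of the reaction energy in electronic energy between the separate, relaxed molecules of the two sides at ωB97M-V/def2-TZVP//B3LYP-D3(BJ)/def2-SVP in the gas phase: path 2, -53.9 kcal/mol, and path 1, -53.8 kcal/mol, about the same; path 3, -47.1 kcal/mol, and path 4, -47.0 kcal/mol, about the same.

Does the reaction energy go along with the barrier here?

Among the four paths, in every pair that differs in both, the lower barrier in electronic energy above the separated molecules at ωB97M-V/def2-TZVP//B3LYP-D3(BJ)/def2-SVP in the gas phase goes with the lower reaction energy between the separate, relaxed molecules of the two sides; in two further pairs the barrier differs though the reaction energy does not.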